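The question is how high the barrier of the step `O=C1CC[N+:1](=[CH2:3])[N-:8]1.C[CH:9]=[CH2:2]>>C[C@@H:9]1[CH2:3][N:1]2CCC(=O)[N:8]2[CH2:2]1` lies, how long its two forming bonds are at the transition state, and where on the path that state stands.

The forecaster could see the structures, the bonds that change, the level, the medium and what was asked; it could see no number of the calculation. As drawn, from left to right, this step is a 1,3-dipolar cycloaddition of an azomethine imine to an alkene. Partner A is `[CH2:3]=[N+:1]1CCC(=O)[N-:8]1`, which bears N1, C3 and N8, and partner B is `[CH2:2]=[CH:9]C`, which bears C2 and C9. Two bonds form, C3-C9 and N8-C2. C3-N1 drops to a single bond, and C9-C2 drops to a single bond. C3 is the methylene end of the dipole and N8 is the ring nitrogen bound to the carbonyl carbon. C9 carries the methyl group and C2 is the methylene end of the alkene.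

The forecaster reasoned that C3 was the electrophilic end of the dipole and that N8 was a moderated nucleophilic end. It reasoned that the filled orbital of partner B would mainly meet the empty orbital of partner A. The forecaster expected C3-C9 to be the shorter of the two forming bonds. The methyl group on C9 should slow that contact somewhat, and that should bring the two lengths closer together. The forecaster judged partner A fairly reactive because no aryl group stabilized its positive nitrogen. In the forecaster's view partner B was a small, unactivated alkene. The forecaster reasoned from this pairing to a figure for the barrier. Both forming bonds should stay long relative to their final values, and the alkene should be only modestly pyramidalized. The forecaster concluded that the transition state should lie early on the path.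

Now the calculation. It locates a saddle point with a single imaginary frequency of 389i cm-1, and along the path the bonds change in one stage. The product end of the path serves as the yardstick, with C3-C9 measuring 1.54 Å at the product end of the path and N8-C2 measuring 1.44 Å. The optimised transition state has C3-C9 measuring 2.16 Å at the transition state. The forecast of 2.22 Å for C3-C9 was 0.06 Å too long, which counts as a hit. For the other forming bond, the structure shows N8-C2 measuring 2.27 Å. The forecast of 2.40 Å for N8-C2 was 0.13 Å too long, which counts as a hit.

How far has the bonding gone at this point? By bond order is meant the Wiberg bond order in the IAO basis, by charge the IAO charge, at B3LYP-D3(BJ)/def2-SVP. The saddle point carries a bond order of 0.40 for C3-C9 at the transition state and a bond order of 0.30 for N8-C2. Beside these, the structure has a bond order of 1.36 for C3-N1 and a bond order of 1.53 for C9-C2. C3-C9 has made 40% of its change in bond order, and N8-C2 has made 31% of its change in bond order. On average the two forming bonds stand at 35% of their change in bond order, with a synchronicity of 0.86 at the transition state. The blind forecast that the transition state would be early holds: the transition state is early. The partners at that point hold a net charge of -0.02 e on partner A at the transition state and a net charge of 0.02 e on partner B at the transition state.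

Energy comes next. For the energies, the setting, unless another is named: electronic energy, ωB97M-V/def2-TZVP//B3LYP-D3(BJ)/def2-SVP, the gas phase, with a barrier measured from the separated molecules. For the whole step, the calculation gives a reaction energy of -44.5 kcal/mol at ωB97M-V/def2-TZVP//B3LYP-D3(BJ)/def2-SVP in the gas phase, in electronic energy, between the separate, relaxed molecules of the two sides. The climb to the saddle point can be taken apart by partner. The 13.9 kcal/mol of electronic energy to distort partner A, the 8.7 kcal/mol of electronic energy to distort partner B and the electronic interaction energy of -15.3 kcal/mol between them add up to the barrier of 7.3 kcal/mol in electronic energy above the separated molecules at B3LYP-D3(BJ)/def2-SVP in the gas phase. The electronic distortion energy of partner B at B3LYP-D3(BJ)/def2-SVP in the gas phase, 8.7 kcal/mol, is smaller than that of partner A, 13.9 kcal/mol.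

A change of medium enters next. Going from the gas phase to the SMD (solvation model based on density) continuum model of toluene at B3LYP-D3(BJ)/def2-SVP, in electronic energy, raises the barrier, counted from the separated molecules, by 1.5 kcal/mol. Going from the gas phase to the SMD (solvation model based on density) continuum model of acetonitrile at B3LYP-D3(BJ)/def2-SVP, in electronic energy, raises the barrier, counted from the separated molecules, by 3.2 kcal/mol.

The last question is the height of the barrier across the methods. In the calculation, the barrier in electronic energy above the separated molecules in the gas phase, always with the saddle point and the minima on both sides as optimised at B3LYP-D3(BJ)/def2-SVP, comes to 7.3 kcal/mol at B3LYP-D3(BJ)/def2-SVP, 11.4 kcal/mol at B3LYP-D3(BJ)/def2-TZVP, 5.7 kcal/mol at PBE0-D3(BJ)/def2-SVP, 9.0 kcal/mol at PBE0-D3(BJ)/def2-TZVP and 11.6 kcal/mol at ωB97M-V/def2-TZVP. The blind forecast of 18.0 kcal/mol for the barrier in electronic energy above the separated molecules at ωB97M-V/def2-TZVP//B3LYP-D3(BJ)/def2-SVP in the gas phase was 6.4 kcal/mol too high.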